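On seeing `COC[NH2+:6][BH3-:4].FC(F)[CH:3]=[O:7]>>COC[NH:6][BH2:4].FC(F)[CH2:3][OH:7]`, the forecaster pictured the hydrogen on boron and the hydrogen on nitrogen passing to the carbonyl group in one coupled event. As drawn, from left to right, this step is a transfer of two hydrogens from an amine borane to a carbonyl group. Partner A is `[BH3-:4][NH2+:6]COC`, which bears H6, B4, H4 and N6, and partner B is `[O:7]=[CH:3]C(F)F`, which bears C3 and O7.

In partner A, N6 carries the methoxymethyl group, H6 and B4, and B4 carries H4. In partner B, C3 carries the difluoromethyl group and is doubly bonded to O7. Read off the drawing, H6-N6 and B4-H4 break, H6-O7 and H4-C3 form, and C3-O7 drops to a single bond. On the product side, B4 remains joined to N6, C3 carries the former H4 and O7 carries the former H6.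

The forecaster reasoned that the two transfers would be coupled but uneven. It expected the transfer of H4 to run ahead and the transfer of H6 to trail. It argued that O7 would become strongly nucleophilic only once partial hydride had reached C3. The difluoromethyl group should make C3 a very good acceptor of that hydride, and it should thereby ease the step. The methoxymethyl group on N6 should make H6 more acidic, and that should help the proton transfer. The forecaster concluded that both substituents would bring the barrier below that of an unactivated pairing. With the hydride in front, H6-N6 should stay close to its starting length at the transition state, and H6-O7 should still be long. One transfer advanced and the other lagging would give no clear lean to either end of the path, and the forecaster concluded that the transition state would be central.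

The energy of the step is the opening question for the calculation, and what follows is free energy (low modes after Grimme, 1 M) at ωB97M-V/def2-TZVP on geometries from B3LYP-D3(BJ)/def2-SVP in the gas phase, with each barrier counted from the complex of the two partners, wherever nothing else is named. In the calculation, with the saddle point and the minima on both sides kept as optimised at B3LYP-D3(BJ)/def2-SVP, the barrier in free energy (low modes after Grimme, 1 M) above the complex of the two partners in the gas phase comes to 2.5 kcal/mol at B3LYP-D3(BJ)/def2-SVP, 3.8 kcal/mol at M06-2X/6-311+G(d,p), 4.0 kcal/mol at M06-2X/def2-TZVP, 4.7 kcal/mol at ωB97X-D/def2-TZVP and 5.5 kcal/mol at ωB97M-V/def2-TZVP. The blind forecast of 17.0 kcal/mol for the barrier in free energy (low modes after Grimme, 1 M) above the complex of the two partners at ωB97M-V/def2-TZVP//B3LYP-D3(BJ)/def2-SVP in the gas phase lies 11.5 kcal/mol over the calculated value. For the step as a whole, the computed path gives a reaction energy of -31.9 kcal/mol at ωB97M-V/def2-TZVP//B3LYP-D3(BJ)/def2-SVP in the gas phase, in free energy (low modes after Grimme, 1 M), between the minima at the two ends of the path.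

The geometry of the proton's path comes next. The reaction begins with H6-N6 measuring 1.02 Å at the reactant end of the path, and next comes H6-N6 measuring 1.09 Å at the transition state. The forecast of 1.12 Å for H6-N6 is 0.03 Å longer than the calculated value and counts as a hit. On the oxygen side, the path ends with H6-O7 measuring 0.98 Å at the product end of the path, and the optimised saddle point has H6-O7 measuring 1.50 Å at the transition state. The forecast of 1.50 Å for H6-O7 is exactly the calculated value and counts as a hit. Around H4, the reaction begins with B4-H4 measuring 1.23 Å at the reactant end of the path, and the transition state has B4-H4 measuring 1.36 Å at the transition state. The carbon side of that hydrogen shows H4-C3 measuring 1.43 Å, against H4-C3 measuring 1.11 Å at the product end of the path.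

Electron counts and bonding at the saddle point need a convention: charges are IAO charges and bond orders are Wiberg bond orders in the IAO basis, at B3LYP-D3(BJ)/def2-SVP. For the two bonds that break, the bond order of B4-H4 at the transition state, 0.54, is smaller than that of H6-N6, 0.68. For the two that form, the bond order of H6-O7 at the transition state, 0.20, is smaller than that of H4-C3, 0.38. The ring bonds between the heavy atoms show a bond order of 1.45 for C3-O7 at the transition state and a bond order of 0.87 for B4-N6. Charge passes between the molecules: partner A has given up 0.30 e of charge at the transition state, and partner B has taken up 0.30 e of charge at the transition state. Reaching this geometry has a price for each molecule, and the electronic distortion energy of partner A at B3LYP-D3(BJ)/def2-SVP in the gas phase, 14.0 kcal/mol, is larger than that of partner B, 12.3 kcal/mol. Opposite that price stands an electronic interaction energy of -34.7 kcal/mol between the two distorted partners at the transition state at B3LYP-D3(BJ)/def2-SVP in the gas phase.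

How far each bond has come is the remaining question. H4-C3 stands at 40% of its change in bond order at the transition state, and B4-H4 stands at 43% of its change in bond order. H6-O7 stands at 26% of its change in bond order, and H6-N6 stands at 21% of its change in bond order. On average the four forming and breaking bonds stand at 32% of their change in bond order. The blind forecast that the transition state would be central does not hold: the saddle point is early.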